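In `CC[N+:1](=[CH2:9])[O-:5].CC[C:3]#[C:8]C(C)=O>>CC[N:1]1[CH2:9][C:3](CC)=[C:8](C(C)=O)[O:5]1`, two bonds have to be made: C9-C3 and O5-C8. The left side holds two separate molecules. In `[CH2:9]=[N+:1]([O-:5])CC` the methylene carbon C9 is doubly bonded to N1, which carries the ethyl group and a formal positive charge, and N1 is singly bonded to O5, which carries a formal negative charge. In `CC[C:3]#[C:8]C(C)=O` the triple bond C3-C8 bears an ethyl group on C3 and an acetyl group on C8. The new bonds tie C9 to C3 and O5 to C8, so a ring closes. The ring of `CC[C:3]1=[C:8](C(C)=O)[O:5][N:1](CC)[CH2:9]1` contains five atoms: N1, C9, C3, C8 and O5. C9-N1 drops to a single bond. C3-C8 is drawn as a double bond on the right side, where the ethyl group remains on C3 and the acetyl group on C8. Both formal charges are gone, no atom leaves, and the drawing shows no bond that breaks outright. The step drawn here, read from left to right, is a 1,3-dipolar cycloaddition of a nitrone to an alkyne.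

Between these two ends lies a saddle point. How high is it? Is that height a single figure, or does it depend on how the energy is evaluated? How far apart do the values lie when the same geometries are taken to other levels of theory, and what does a solvent continuum do to the value? A barrier height has meaning only once four choices are named: the kind of energy, the zero, the level and the medium. Here, unless the sentence names something else, read every energy as electronic energy at ωB97M-V/def2-TZVP on geometries from B3LYP-D3(BJ)/def2-SVP in the gas phase and every barrier as measured from the separated molecules. For the saddle point of this step, the calculation arrives at a barrier of 10.1 kcal/mol at ωB97M-V/def2-TZVP//B3LYP-D3(BJ)/def2-SVP in the gas phase, in electronic energy, above the separated molecules. That figure is one of several carried by the same saddle point. With the geometries held fixed and the energy evaluated anew, on the geometries optimised at B3LYP-D3(BJ)/def2-SVP, the saddle point's and those of the minima on both sides, the barrier in electronic energy above the separated molecules in the gas phase comes to 3.2 kcal/mol at B3LYP-D3(BJ)/def2-SVP, 11.5 kcal/mol at B3LYP/6-31G(d), 8.9 kcal/mol at B3LYP-D3(BJ)/def2-TZVP and 10.1 kcal/mol at ωB97M-V/def2-TZVP. Two of these values can be read directly against the level of the geometries themselves. With B3LYP-D3(BJ)/def2-SVP as the reference, B3LYP/6-31G(d)//B3LYP-D3(BJ)/def2-SVP gives a barrier, counted from the separated molecules, that is 8.3 kcal/mol higher, in electronic energy in the gas phase. In the same comparison, with B3LYP-D3(BJ)/def2-SVP as the reference, B3LYP-D3(BJ)/def2-TZVP//B3LYP-D3(BJ)/def2-SVP gives a barrier, counted from the separated molecules, that is 5.7 kcal/mol higher, in electronic energy in the gas phase.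

The medium is the last setting to change, with two solvents, each treated by two continuum models. For one solvent, going from the gas phase to a conductor-like polarizable continuum model of acetonitrile at B3LYP-D3(BJ)/def2-SVP, in electronic energy, raises the barrier, counted from the separated molecules, by 2.5 kcal/mol. With its second model, going from the gas phase to the SMD (solvation model based on density) continuum model of acetonitrile at B3LYP-D3(BJ)/def2-SVP, in electronic energy, raises the barrier, counted from the separated molecules, by 2.4 kcal/mol. For the other solvent, going from the gas phase to a conductor-like polarizable continuum model of toluene at B3LYP-D3(BJ)/def2-SVP, in electronic energy, raises the barrier, counted from the separated molecules, by 1.5 kcal/mol. Its second model completes the set: going from the gas phase to the SMD (solvation model based on density) continuum model of toluene at B3LYP-D3(BJ)/def2-SVP, in electronic energy, raises the barrier, counted from the separated molecules, by 2.2 kcal/mol.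

Beyond the saddle point the path ends at the ring drawn above. Where does that leave the energy? The step has a reaction energy of -41.7 kcal/mol at B3LYP-D3(BJ)/def2-SVP in the gas phase, in electronic energy, between the minima at the two ends of the path. The path has a reaction energy of -43.4 kcal/mol at ωB97M-V/def2-TZVP//B3LYP-D3(BJ)/def2-SVP in the gas phase, in electronic energy, between the minima at the two ends of the path.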